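Look at the drawn reactant with me, `C[O:9][C:3](=[O:2])[C:5]1(C)N=[C:6]1C`. You see a three-membered ring made of C5, a nitrogen and C6, with a double bond between the nitrogen and C6. C5 carries a methyl group and the ester carbon C3. C6 carries a methyl group of its own. On C3 sit the carbonyl oxygen O2 and the methoxy oxygen O9.

Now look at the product, `C[O:9]/[C:6](C)=N/[C:5](C)=[C:3]=[O:2]`. Where has the methoxy group gone? It sits on C6. So C6-O9 forms and C3-O9 breaks. What has happened to the small ring? C6-C5 breaks, and the nitrogen is left as the only link between C5 and C6. C3 keeps O2, and C3-C5 rises to a double bond, so the product ends in a chain of two double bonds running through C5, C3 and O2.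

Which atoms make up the ring at the saddle point? C3, C5, C6 and O9 form a four-membered ring of reacting atoms there, and O2 lies outside it. The saddle point and the minima on both sides of it were optimised at B3LYP-D3(BJ)/def2-SVP; every other level is a single point on those structures.

Two questions are open. How high is the barrier for moving a methoxy group across while a ring bond opens? And how does that number differ from one level to another? You need a convention before any energy: energies are given in electronic energy at B3LYP-D3(BJ)/def2-SVP in the gas phase, unless something else is named, and a barrier is counted from the minimum at the reactant end of the path.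

For the barriers, with the saddle point and the minima on both sides kept as optimised at B3LYP-D3(BJ)/def2-SVP, the barrier in electronic energy above the minimum at the reactant end of the path in the gas phase comes to 60.6 kcal/mol at B3LYP-D3(BJ)/def2-SVP, 61.8 kcal/mol at B3LYP/def2-SVP, 63.3 kcal/mol at M06-2X/def2-TZVP and 60.7 kcal/mol at ωB97M-V/def2-TZVP.

What about the energy between the two ends of the path? At the geometry's own level the calculation finds a reaction energy of 2.0 kcal/mol in electronic energy between the minima at the two ends of the path at B3LYP-D3(BJ)/def2-SVP in the gas phase. Leaving out the dispersion term gives a reaction energy of 2.4 kcal/mol in electronic energy between the minima at the two ends of the path at B3LYP/def2-SVP//B3LYP-D3(BJ)/def2-SVP in the gas phase. Next comes a reaction energy of 6.5 kcal/mol in electronic energy between the minima at the two ends of the path at M06-2X/def2-TZVP//B3LYP-D3(BJ)/def2-SVP in the gas phase. The remaining level yields a reaction energy of 6.9 kcal/mol in electronic energy between the minima at the two ends of the path at ωB97M-V/def2-TZVP//B3LYP-D3(BJ)/def2-SVP in the gas phase.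

Now the shifts of the barrier against the geometry's own level, in the same order. As for the dispersion term, at B3LYP-D3(BJ)/def2-SVP, in electronic energy, the D3(BJ) dispersion term lowers the barrier, counted from the minimum at the reactant end of the path, by 1.2 kcal/mol. In electronic energy in the gas phase, the change from B3LYP-D3(BJ)/def2-SVP to M06-2X/def2-TZVP//B3LYP-D3(BJ)/def2-SVP raises the barrier, counted from the minimum at the reactant end of the path, by 2.7 kcal/mol. In electronic energy in the gas phase, the change from B3LYP-D3(BJ)/def2-SVP to ωB97M-V/def2-TZVP//B3LYP-D3(BJ)/def2-SVP moves the barrier, counted from the minimum at the reactant end of the path, by 0.2 kcal/mol, which counts as about the same.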